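Question: how high is the barrier for the addition of `CC[C:3](C)=[N+:9]=[N-:6]` to `[CH:2]#[C:4]CC`, and what does that figure depend on?

As drawn, C3 of the diazo compound carries a methyl and an ethyl group and is joined through N9 to the terminal N6. In the alkyne, C4 bears an ethyl group and C2 bears only hydrogen. The bonds C3-C4 and N6-C2 form, and the product `CC[C:4]1=[CH:2][N:6]=[N:9][C@:3]1(C)CC` is a ring of five atoms in which C3 has four carbon or nitrogen neighbours and no hydrogen.

The forecaster reasoned that the two alkyl groups on C3 make this carbon strongly nucleophilic. It thought that an alkyne with only an alkyl group is a moderately matched partner. The forecaster argued that the groups on C3 come to lie next to the ethyl group on C4, and it expected this to add something to the climb. For the reaction energy, the forecaster reasoned that trading pi bonds for two sigma bonds should release much energy. It expected the release to be tempered by the quaternary carbon.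

Before any figure, the convention: energies are given in electronic energy at ωB97M-V/def2-TZVP//B3LYP-D3(BJ)/def2-SVP in the gas phase, unless something else is named, and a barrier is counted from the separated molecules. For this saddle point the calculation gives a 14.2 kcal/mol barrier in electronic energy above the separated molecules at ωB97M-V/def2-TZVP//B3LYP-D3(BJ)/def2-SVP in the gas phase. On the height of the climb, the blind forecast of 15.0 kcal/mol for the barrier in electronic energy above the separated molecules at ωB97M-V/def2-TZVP//B3LYP-D3(BJ)/def2-SVP in the gas phase was 0.8 kcal/mol too high, which counts as a hit. Across the whole step there is a reaction energy of -60.6 kcal/mol in electronic energy between the separate, relaxed molecules of the two sides at ωB97M-V/def2-TZVP//B3LYP-D3(BJ)/def2-SVP in the gas phase. The blind forecast of -35.0 kcal/mol for the reaction energy in electronic energy between the separate, relaxed molecules of the two sides at ωB97M-V/def2-TZVP//B3LYP-D3(BJ)/def2-SVP in the gas phase was 25.6 kcal/mol too high.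

Now the kind of energy. Zero-point energy is the vibrational energy that a molecule keeps even in its lowest vibrational state. Adding it to the same saddle point yields a 15.2 kcal/mol barrier in electronic energy with zero-point energy above the separated molecules at ωB97M-V/def2-TZVP//B3LYP-D3(BJ)/def2-SVP in the gas phase. The enthalpy version is a 14.6 kcal/mol barrier in enthalpy above the separated molecules at ωB97M-V/def2-TZVP//B3LYP-D3(BJ)/def2-SVP in the gas phase. Next comes a 27.8 kcal/mol barrier in free energy (harmonic, 1 atm) above the separated molecules at ωB97M-V/def2-TZVP//B3LYP-D3(BJ)/def2-SVP in the gas phase. As a shift, going from electronic energy to free energy (harmonic, 1 atm) at B3LYP-D3(BJ)/def2-SVP in the gas phase raises the barrier, counted from the separated molecules, by 13.6 kcal/mol. With the other treatment of the low modes one obtains a 28.2 kcal/mol barrier in free energy (low modes after Grimme, 1 atm) above the separated molecules at ωB97M-V/def2-TZVP//B3LYP-D3(BJ)/def2-SVP in the gas phase. Changing the standard state of that last quantity leaves a 26.3 kcal/mol barrier in free energy (low modes after Grimme, 1 M) above the separated molecules at ωB97M-V/def2-TZVP//B3LYP-D3(BJ)/def2-SVP in the gas phase.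

Finally the starting point of the count. The two partners form a complex on the way to the saddle point, and counting from it the computed value is a 17.0 kcal/mol barrier in electronic energy above the complex of the two partners at ωB97M-V/def2-TZVP//B3LYP-D3(BJ)/def2-SVP in the gas phase. From that same zero, the free-energy figure is a 22.4 kcal/mol barrier in free energy (harmonic, 1 atm) above the complex of the two partners at ωB97M-V/def2-TZVP//B3LYP-D3(BJ)/def2-SVP in the gas phase. At the level of the geometries, counted from the complex of the two partners the barrier in electronic energy at B3LYP-D3(BJ)/def2-SVP in the gas phase is 4.1 kcal/mol higher than counted from the separated molecules. The depth of the complex is no sharp number here: in a double-zeta basis close partners borrow each other's basis functions, and that lowers both the complex and the transition state by a few kcal/mol against the separated molecules.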